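The groups on the reacting atoms can be read off the step as drawn, with its labels: `COC(=O)[C:4](/[CH:2]=[N:6]/c1cc(F)cc(F)c1)=[N+:9]=[N-:8]>>COC(=O)[c:4]1[cH:2][n:6](-c2cc(F)cc(F)c2)[n:8][n:9]1`.

The step drawn here, read from left to right, is a ring closure of an alpha-diazoimine to a 1,2,3-triazole.

What sits on the two carbons of the reacting chain? C4 carries the methyl ester group, attached through the carbonyl carbon of the ester. C2 carries one hydrogen.

What sits on the nitrogens? N6 carries a phenyl ring with two fluorine atoms, each of them meta to the ring carbon bonded to N6. N9 and N8 make up the diazo group at C4, with a formal positive charge on N9 and a formal negative charge on N8.

What is the molecule on the left? It is an open-chain molecule with no ring among the reacting atoms. Its imine unit is the double bond between C2 and N6, and N8 is the end atom of its diazo group.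

What is the molecule on the right? It is a triazole. Its five-membered ring holds two carbons and three nitrogens.

Which bond is new? N6-N8 forms. This bond joins the imine nitrogen to the end nitrogen of the diazo group and closes the ring.

Is any bond gone? No pair of atoms bonded on the left comes apart on the right.

Which drawn bonds change their order? C2-C4, single on the left, rises to a double bond. N6-C2, double on the left, drops to a single bond. C4-N9, double on the left, also drops to a single bond. The formal charges on N9 and N8 are gone on the right.

The two reaction energies told here are taken between the reactant and the product, each at its lowest located minimum, as the product side's energy less the reactant side's; in this class one molecule becomes another; the level is B3LYP-D3(BJ)/def2-SVP in the gas phase, for geometries and harmonic frequencies too; free energies are for ideal gases at 298.15 K, each species at 1 atm.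

The correction of this step is +2.6 kcal/mol: its reaction energy is -12.4 kcal/mol in electronic energy and -9.8 kcal/mol in free energy.

The number of molecules stays the same, so translation and nearly all rotation carry over: the entropy term alone comes to +1.5 kcal/mol; the remaining +1.1 kcal/mol of the correction comes from zero-point energy and thermal enthalpy.

Over all 14,077 computed steps in which one molecule becomes another, whatever their class, none larger than 26 non-hydrogen atoms, the median correction is 0.0 kcal/mol, four in five from -1.7 kcal/mol to +2.8 kcal/mol; for a step whose class is not counted, that gives: the electronic reaction energy as it stands, margin 2.8 kcal/mol.

Narrowed to this class (92 counted steps) the median correction is +3.1 kcal/mol and four in five fall between +2.3 kcal/mol and +3.7 kcal/mol; this step lies inside that range.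

With the class known, add 3.1 kcal/mol to a further step's electronic reaction energy to get the one in free energy, with a margin of 0.8 kcal/mol, that range's farthest reach from its median; both margins are on the correction between the two kinds of energy, neither on the level's own error.

Here the rule by the count of molecules leaves -12.4 kcal/mol as it stands, and the calculation gives -9.8 kcal/mol: a gap of 2.6 kcal/mol, inside that rule's margin of 2.8 kcal/mol.

By the class's median, -12.4 kcal/mol plus 3.1 kcal/mol, the estimate for this step is -9.3 kcal/mol: a gap of 0.5 kcal/mol to the computed -9.8 kcal/mol, inside the class's margin of 0.8 kcal/mol; on this step the class's rule is the closer of the two.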